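`[H]/N=[C:9](/[O:1]N)[CH2:4][OH:7]`

Trust the drawing first, and nothing else yet. C9 is an imine carbon that carries the aminooxy oxygen O1. Its neighbour C4 is a methylene carbon that bears the hydroxyl oxygen O7. The step as drawn is `[H]/N=[C:9](/[O:1]N)[CH2:4][OH:7]>>[H]/N=[C:9](\[OH:7])[CH2:4][O:1]N`. Read off the labels, the two oxygens trade carbons: C4-O1 and C9-O7 form, while C4-O7 and C9-O1 break, and the reacting atoms form a ring of four atoms at the transition state.

The forecaster reasoned that the molecule offered no obvious leaving group and no charge to ease a fragmentation; it judged the barrier on those grounds. The forecaster argued that C9 was electrophilic and that O7 stood right next to it with its lone pairs. It expected O7 to lean onto C9 as C9-O1 lengthened. It expected C4-O7 to break only once O1 had come close to C4. That should make C9-O7 change before C4-O7. The path should then run in two stages, addition at C9 and then substitution at C4. The forecaster concluded that the transition state would be central because reactant and product should lie close in energy.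

Any test needs its terms: barriers are counted from the minimum at the reactant end of the path; unless something else is named they are given in electronic energy, in the gas phase, at B3LYP-D3(BJ)/def2-SVP. The bond orders are of Wiberg's kind, in the IAO basis.

Where do O1 and O7 stand between C4 and C9 on the climb? 23% into the stretch of the path in which the bonds change, the electronic energy at B3LYP-D3(BJ)/def2-SVP in the gas phase stands at 57.9 kcal/mol above the minimum at the reactant end of the path; C4-O1 is 2.18 Å long (bond order 0.07), C9-O7 is 2.26 Å long (0.04), C4-O7 is 1.49 Å long (0.89), C9-O1 is 1.89 Å long (0.59).

Where does the saddle point lie? The transition state comes at 50% of the stretch of the path in which the bonds change. The blind forecast that the transition state would be central holds: the four forming and breaking bonds have made 49% of their change in bond order at the transition state, on average: by that measure (under 40% early, over 60% late) it is central; where it lies on the way, in per cent of the stretch, is another measure.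

Which breaking bond has moved further at that point? At the transition state, C9-O1 is further along than C4-O7.

How high is this saddle point? The calculation gives a 98.3 kcal/mol barrier in electronic energy above the minimum at the reactant end of the path at ωB97M-V/def2-TZVP//B3LYP-D3(BJ)/def2-SVP in the gas phase. Beside it stands a 97.8 kcal/mol barrier in electronic energy above the minimum at the reactant end of the path at B3LYP-D3(BJ)/def2-SVP in the gas phase. The blind forecast of 50.0 kcal/mol for the barrier in electronic energy above the minimum at the reactant end of the path at B3LYP-D3(BJ)/def2-SVP in the gas phase lies 47.8 kcal/mol under the calculated value.

Do the four bonds change together, or one after another? Along the path C9-O1 changes before C4-O7, and C9-O1 reaches half of its change at 28% of the stretch of the path in which the bonds change. C4-O7 reaches half of its change at 48% of that stretch. The blind forecast that C9-O7 would change before C4-O7 along the path does not hold: along the path C4-O7 changes before C9-O7.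

And the number of stages? The forecast that the path would run in two stages does not hold: the path has a single stage.

What is left of C4-O7 and C9-O1 further on? 77% into the stretch of the path in which the bonds change, the electronic energy at B3LYP-D3(BJ)/def2-SVP in the gas phase stands at 54.3 kcal/mol above the minimum at the reactant end of the path; C4-O1 is 1.52 Å long (bond order 0.87), C9-O7 is 1.83 Å long (0.67), C4-O7 is 2.15 Å long (0.07), C9-O1 is 2.30 Å long (0.03).

The point at 77% of that stretch is not the path's end: its energy stands 59.3 kcal/mol above the minimum at the product end of the path. Last comes a reaction energy in electronic energy between the minima at the two ends of the path at B3LYP-D3(BJ)/def2-SVP in the gas phase that comes to -5.0 kcal/mol.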